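The groups on and next to the reacting atoms can be read from the reaction as drawn: `CCC(=O)[C:6]1=[CH:9][CH2:7][CH2:5][CH:10]=[C:11]1C.Cl[C:8]#[CH:1]>>CCC(=O)[c:6]1[cH:9][cH:7][cH:5][cH:10][c:11]1C.Cl[CH:8]=[CH2:1]`. As drawn, from left to right, this step is a transfer of two hydrogens from a cyclohexadiene to an alkyne, drawn as one step. The cyclohexadiene `CCC(=O)[C:6]1=[CH:9][CH2:7][CH2:5][CH:10]=[C:11]1C` is a six-membered carbon ring with one double bond between C6 and C9 and another between C10 and C11. C6 bears a propanoyl group and its ring neighbour C11 bears a methyl group. The reacting ring atoms are the two methylene carbons C7 and C5, which are bonded to each other and stand next to C9 and C10 respectively. C7 carries H7 and C5 carries H5, each beside one further hydrogen. In the alkyne `[CH:1]#[C:8]Cl`, C8 bears the chlorine and C1 bears a hydrogen. The bonds C7-H7 and C5-H5 break, while H7-C1 and H5-C8 form. New in `CCC(=O)[c:6]1[cH:9][cH:7][cH:5][cH:10][c:11]1C` is a benzene ring, in which C7 and C5 each bear one hydrogen. In the chloroethene `[CH2:1]=[CH:8]Cl`, C1-C8 is a double bond, with C8 bearing chlorine and the former H5, and C1 bearing the former H7 and its original hydrogen. Both barriers are electronic energies in the gas phase, counted from the separated molecules, on geometries from B3LYP-D3(BJ)/def2-SVP. From B3LYP-D3(BJ)/def2-SVP to ωB97M-V/def2-TZVP this step's barrier goes from 23.3 kcal/mol to 34.2 kcal/mol: by +10.9 kcal/mol. In its class the 46 steps computed alike have a median move of +11.0 kcal/mol; between +10.8 kcal/mol and +11.4 kcal/mol fall eight of ten moves: this step lies inside that span. On a next step computed alike the B3LYP-D3(BJ)/def2-SVP barrier and the class's median together estimate the barrier that ωB97M-V/def2-TZVP would give, allowance 0.4 kcal/mol: in eight of ten cases or more a counted step stayed within the allowance. Before anything is added, this step's two barriers stand 10.9 kcal/mol apart; the sum with the median, 34.3 kcal/mol, is 0.1 kcal/mol off, within the allowance. This step is one of the 46 steps counted.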